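`CC[C:6]#[N+:5][N-:2]C.COC[C:4]#[CH:9]`

Two bonds have to be made, C6-C4 and N2-C9, in the reaction `CC[C:6]#[N+:5][N-:2]C.COC[C:4]#[CH:9]>>CC[c:6]1[n:5][n:2](C)[cH:9][c:4]1COC`. As drawn, from left to right, this step is a 1,3-dipolar cycloaddition of a nitrile imine to an alkyne.

What do the structures show? Nothing is drawn as breaking. In the left-hand molecule, C6 carries the ethyl group and a triple bond to N5; N5 bears the formal positive charge, and N2, which carries the methyl group, bears the formal negative charge. In the second molecule, C4 carries the methoxymethyl group, and C9 carries a hydrogen at the end of the triple bond. On the right, C6, N5, N2, C9 and C4 make up one five-membered ring. C6-N5 and C4-C9, both drawn triple on the left, stand there as ring bonds.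

Where do the energies come from? The saddle point and the minima on both sides were optimised at B3LYP-D3(BJ)/def2-SVP, and each other level here is a single point on those structures. What barrier belongs to the geometry's own level? What reaction energy goes with it? And what do the other levels give for the same structures?

Unless something else is named, barriers are counted from the separated molecules and given in electronic energy, in the gas phase, at B3LYP-D3(BJ)/def2-SVP. The calculation assigns this step a barrier of 1.2 kcal/mol in electronic energy above the separated molecules at B3LYP-D3(BJ)/def2-SVP in the gas phase.

Is that the whole climb? The two molecules also meet in a complex on the way to the saddle point. From there, the step has a barrier of 7.1 kcal/mol in electronic energy above the complex of the two partners at B3LYP-D3(BJ)/def2-SVP in the gas phase. Set side by side, counted from the complex of the two partners the barrier in electronic energy at B3LYP-D3(BJ)/def2-SVP in the gas phase is 5.9 kcal/mol higher than counted from the separated molecules. One caution: in a basis of this size each partner borrows the other's basis functions once the two are close, which lowers the complex and the transition state by a few kcal/mol against the separated molecules (basis-set superposition).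

What does the whole reaction amount to, from the two reactants to the ring? For that change, the calculation arrives at a reaction energy that comes to -114.1 kcal/mol in electronic energy between the separate, relaxed molecules of the two sides at B3LYP-D3(BJ)/def2-SVP in the gas phase.

What does B3LYP/def2-SVP give on these same structures? Here the step carries a barrier of 8.4 kcal/mol in electronic energy above the separated molecules at B3LYP/def2-SVP//B3LYP-D3(BJ)/def2-SVP in the gas phase. Against the geometry's own level, going from B3LYP-D3(BJ)/def2-SVP to B3LYP/def2-SVP//B3LYP-D3(BJ)/def2-SVP, in electronic energy in the gas phase, raises the barrier, counted from the separated molecules, by 7.2 kcal/mol. For the whole reaction, the same single points yield a reaction energy that comes to -106.4 kcal/mol in electronic energy between the separate, relaxed molecules of the two sides at B3LYP/def2-SVP//B3LYP-D3(BJ)/def2-SVP in the gas phase.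

And PBE0-D3(BJ)/def2-TZVP, once more as a single point on the structures already optimised? This time the step carries a barrier of 3.8 kcal/mol in electronic energy above the separated molecules at PBE0-D3(BJ)/def2-TZVP//B3LYP-D3(BJ)/def2-SVP in the gas phase. Set against the geometry's own level, going from B3LYP-D3(BJ)/def2-SVP to PBE0-D3(BJ)/def2-TZVP//B3LYP-D3(BJ)/def2-SVP, in electronic energy in the gas phase, raises the barrier, counted from the separated molecules, by 2.6 kcal/mol. From the two reactants to the ring, these single points yield a reaction energy that comes to -116.7 kcal/mol in electronic energy between the separate, relaxed molecules of the two sides at PBE0-D3(BJ)/def2-TZVP//B3LYP-D3(BJ)/def2-SVP in the gas phase. Outside that comparison, ωB97M-V/def2-TZVP, which benchmarks usually find more accurate, gives this step a reaction energy of -114.6 kcal/mol on the same geometries.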